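Start with the groups on the reacting atoms, read off the reaction as drawn: `C[Si](C)(C)[C@:1]12[CH:10]=[CH:7][C@H:3]([O:9][C:5]1=O)[CH:11]=[C:2]2C(F)F>>C[Si](C)(C)[c:1]1[cH:10][cH:7][cH:3][cH:11][c:2]1C(F)F.O=[C:5]=[O:9]`. C1 carries the trimethylsilyl group and no hydrogen; its other three neighbours are C2, C5 and C10. C2, right next to C1, carries the difluoromethyl group. C3 carries one hydrogen, and its other neighbours are O9, C7 and C11. C5 is a carbonyl carbon, bound to its own doubly bonded oxygen, to O9 and to C1. O9 links C5 to C3. C7, C10 and C11 each carry one hydrogen. The two substituents therefore sit on neighbouring atoms, C1 and C2, and the C3 end holds hydrogens and the ring oxygen O9.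

As drawn, from left to right, this step is a retro-Diels-Alder loss of carbon dioxide from the bicyclic adduct of a 2-pyrone and an alkyne.

Now the connections. C1 and C3 are the two bridgeheads, and three links run between them: one through C10 and C7, drawn with a double bond; one through C2 and C11, also drawn with a double bond; and one through C5 and O9. The carbon ring through C1, C10, C7, C3, C11 and C2 has six atoms. C1 and C3 are drawn as stereocentres, and the product ring has none.

Two bonds break, C1-C5 and C3-O9, and no bond is drawn as forming. That cuts the link through C5 and O9 loose at both of its ends, and it leaves as carbon dioxide, `O=[C:5]=[O:9]`. O9-C5 rises to a double bond. The six carbons stay behind as the benzene ring of `C[Si](C)(C)[c:1]1[cH:10][cH:7][cH:3][cH:11][c:2]1C(F)F`. In that ring C1-C10, C1-C2, C7-C3 and C3-C11 gain double-bond character, while C10-C7 and C2-C11, drawn double in the reactant, become ring bonds of the same benzene ring. The trimethylsilyl group stays on C1 and the difluoromethyl group stays on C2, so the two end up on adjacent ring carbons. C3 keeps its hydrogen.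

A bond's progress is the share made of its change in Wiberg bond order from end to end of the path; the energies, electronic, in the gas phase, at B3LYP-D3(BJ)/def2-SVP, count from the minimum at the reactant end of the path. The step has a barrier of 13.6 kcal/mol and a reaction energy of -53.7 kcal/mol. The saddle point has C1-C5 at 1.76 Å (bond order 0.65) and C3-O9 at 1.91 Å (bond order 0.46). 38%: so far, on the mean, the two breaking bonds have come at the saddle point; over 372 steps of the class, computed alike, the median is 39%, and the middle eight tenths run from 36% to 41%: this step lies inside that span. These steps split at their median reaction energy, -53.4 kcal/mol: the more downhill half has its saddle points at a median of 39%, the other half at 39%: within a point of each other: in this class the two halves do not part; this step is of the more downhill half. The 167 classes computed alike, cut in three by their median reaction energies: in the most downhill third (-107.9 kcal/mol to -35.0 kcal/mol) the classes' saddle points lie at a median of 26%, in the middle third at 39%, in the third at the uphill end (-7.8 kcal/mol to +38.4 kcal/mol) at 51%; this step's class, at -53.4 kcal/mol, is of the first third; for related steps textbooks know this direction, the more downhill the earlier the saddle point, as the Hammond postulate. Over the steps of this step's class the bond in C1-C5's place is the further along at the saddle point in 0 of every 100, the one in C3-O9's place in 83; in 17 the two are level or no call can be made; in this step C3-O9 is the further along. Within 3 points of the median of this step's class: there lie eight of ten or more of its steps, and so much a next step of the class has to allow for.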